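I begin with what the forecaster could see. It had the two drawn structures, the list of bonds that change, the method and the medium. It had no number from the calculation. I take the same view before I look at anything else.

The reaction is `C[C@@H:2]([OH:1])[C:6](N)(O)[OH:4]>>C[C@H:2]([OH:4])[C:6](N)(O)[OH:1]`. The reactant is `C[C@@H:2]([OH:1])[C:6](N)(O)[OH:4]`. C2 carries a methyl group and the hydroxyl oxygen O1. Its neighbour C6 carries an amino group and two hydroxyl groups, and O4 is the oxygen of one of them. In the product, `C[C@H:2]([OH:4])[C:6](N)(O)[OH:1]`, O4 is bonded to C2 and O1 is bonded to C6. I count the changes. C2-O1 breaks. C6-O4 breaks. C2-O4 forms. C6-O1 forms. That is four bonds. The four reacting atoms make a ring of four atoms at the transition state. The stereodescriptor at C2 differs between the two drawings. The constitution is the same on both sides.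

Now the forecaster's reasoning. The forecaster pictured each oxygen bridging the two carbons in the four-membered ring. The forecaster reasoned that the product is the mirror image of the reactant, so that the two sides should have equal energy. From that it expected a central transition state. The forecaster thought that each bridging oxygen would be roughly equally shared between its two carbons. So the partial bonds from C6 to O1 and to O4 should be stretched and equal to each other by symmetry. On the energy, the forecaster argued that stretching two strong carbon-oxygen bonds at once in a small ring should be costly. It thought that the amino group and the remaining hydroxyl on C6 could donate electron density and ease the cost somewhat. It expected a very high barrier all the same.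

I commit to that as the expectation and turn to the calculation. Geometry comes before energy. At the saddle point the calculation gives lengths of 2.15 Å for C6-O1 and 1.93 Å for C2-O4 and 2.16 Å for C6-O4 and 1.95 Å for C2-O1 at the transition state. I set the two bonds at each oxygen side by side. For O1 and O4 in their new positions, C6-O1 at the transition state, 2.15 Å, is longer than C2-O4, 1.93 Å. For the two old bonds, C6-O4 at the transition state, 2.16 Å, is longer than C2-O1, 1.95 Å.

Next I ask how much bonding is there. A word on definitions: bond orders are Wiberg bond orders in the IAO basis and charges are IAO charges, at B3LYP-D3(BJ)/def2-SVP on the data set's geometries. For the forming pair, the bond order of C6-O1 at the transition state, 0.19, is smaller than that of C2-O4, 0.42. For the breaking pair, the bond order of C2-O1 at the transition state, 0.40, is larger than that of C6-O4, 0.18. So each oxygen is shared less equally than the forecaster guessed, with more bonding to C2 than to C6. How far has each bond come? For the bonds at C6, C6-O1 has made 17% of its change in bond order at the transition state, and C6-O4 has made 84% of its change in bond order. For the bonds at C2, C2-O4 has made 41% of its change in bond order, and C2-O1 has made 61% of its change in bond order. Over the whole ring, on average the four forming and breaking bonds stand at 51% of their change in bond order.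

The charges come next. The calculation gives C6 with a charge of 0.50 e and C2 with a charge of 0.10 e. The two oxygens appear as O4 with a charge of -0.75 e and O1 with a charge of -0.75 e.

Now the energies, and I need the convention: barriers are counted from the reactant as the data set optimised it on its own; unless something else is named they are given in electronic energy, in the gas phase, at B3LYP-D3/TZVP. The energies are the RGD1 data set's own, at B3LYP-D3/TZVP; the set assigned the saddle point to this reaction with a trained classifier and reports no path followed from it at a DFT level; bond orders and charges are ours, at B3LYP-D3(BJ)/def2-SVP on the data set's geometries. For the forward direction the calculation gives a barrier in electronic energy at B3LYP-D3/TZVP in the gas phase (above the reactant as the data set optimised it on its own) that comes to 73.5 kcal/mol. Between the two sides it gives a 0.0 kcal/mol reaction energy in electronic energy at B3LYP-D3/TZVP in the gas phase (between the molecules of the two sides, each as the data set optimised it on its own). For the way back it gives a reverse barrier in electronic energy at B3LYP-D3/TZVP in the gas phase (above the product as the data set optimised it on its own) that comes to 73.5 kcal/mol.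

I go item by item. On the position of the saddle point: the blind forecast that the transition state would be central holds: this is a central transition state. On the forming bond at C6: the blind forecast of 1.95 Å for C6-O1 at the transition state is 0.20 Å shorter than the calculated value. On the breaking bond at C6: the forecast of 1.95 Å for C6-O4 is 0.21 Å shorter than the calculated value. On the height: the blind forecast of 50.0 kcal/mol for the barrier in electronic energy at B3LYP-D3/TZVP in the gas phase (above the reactant as the data set optimised it on its own) lies 23.5 kcal/mol under the calculated value.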